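`C[Si](C)(C)[C:2]1=[C:7](Cl)[CH2:5][N:1]=[N:4][CH2:3]1>>C[Si](C)(C)[C:2]([C:7](Cl)=[CH2:5])=[CH2:3].[N:1]#[N:4]`

`CC(C)(C)O[C:2]1=[C:7](Cl)[CH2:5][N:1]=[N:4][CH2:3]1>>CC(C)(C)O[C:2]([C:7](Cl)=[CH2:5])=[CH2:3].[N:1]#[N:4]`

The two reactions shown share their class: either one, taken from left to right as drawn, is a retro-Diels-Alder loss of dinitrogen from a 3,6-dihydropyridazine to a diene.

The trimethylsilyl member and the tert-butoxy member have the same ring and the same reacting atoms. On the left-hand side of each stands a single molecule, a six-membered ring that runs C2, C7, C5, N1, N4, C3 and back to C2, with C2-C7 and N1-N4 drawn as double bonds and a chlorine on C7. On the right-hand side of each stand two molecules: an open-chain diene and dinitrogen. The bond changes are common to both reactions. C5-N1 breaks and C3-N4 breaks, which opens the ring. C5-C7 rises to a double bond, C2-C3 rises to a double bond, and N1-N4 rises to a triple bond. C2-C7 drops to a single bond. The chain of the diene runs C5, C7, C2, C3. One group is changed from one member to the other: the trimethylsilyl member carries a trimethylsilyl group, bonded through silicon, and the tert-butoxy member a tert-butoxy group, bonded through oxygen. That group sits on C2 on both sides. C2 is an end of C2-C7 and of C2-C3, so the group stands on an atom whose bonds change, and next to C3, which loses its bond to N4.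

Lower means further towards the negative; at 1.0 kcal/mol or less apart, two reaction energies are too close to call; right-hand side less left-hand side, taken between the separate, relaxed molecules of the two sides: that is either member's reaction energy; gas phase and electronic energy are common to the four reaction energies; reactants and products keep the structures optimised at B3LYP-D3(BJ)/def2-SVP, at whichever level their energy is computed.

For the reaction energy at B3LYP-D3(BJ)/def2-SVP the calculation returns -27.6 kcal/mol for the trimethylsilyl member and -31.9 kcal/mol for the tert-butoxy member; the difference comes to 4.3 kcal/mol, and the lower value belongs to the tert-butoxy member.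

At ωB97M-V/def2-TZVP the trimethylsilyl member shows a reaction energy of -33.8 kcal/mol, the tert-butoxy member one of -37.4 kcal/mol; the tert-butoxy member's reaction energy is the lower of the two, by 3.6 kcal/mol.

Run the tert-butoxy member's reaction forwards and the trimethylsilyl member's backwards, on paper: the energy of that exchange is the tert-butoxy member's reaction energy less the trimethylsilyl member's.

As the level changes, the trimethylsilyl member's reaction energy shifts by -6.2 kcal/mol, the tert-butoxy member's by -5.5 kcal/mol; that takes the difference from -4.3 kcal/mol to -3.6 kcal/mol: a change of 0.7 kcal/mol.

Within the class (315 counted pairs from 253 reactions), the median shift of a reaction energy is 4.5 kcal/mol in size, the median change of a difference 0.5 kcal/mol; eight in ten differences change by 1.2 kcal/mol or less; of 240 pairs with a lower member at B3LYP-D3(BJ)/def2-SVP, that member is still the lower at ωB97M-V/def2-TZVP in 201, the other one in none, and the call is too close in 39; that count includes this pair.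

For a pair of the class that was not counted, take the difference at ωB97M-V/def2-TZVP to be its value at B3LYP-D3(BJ)/def2-SVP: within 1.2 kcal/mol of that value eight times out of ten; the lower member stays the lower in 201 of 240 pairs that can be ranked; one reaction energy alone shifts by 4.5 kcal/mol in the median, at least double the 0.5 kcal/mol of a difference; what is measured is the change of level, not the error of either level.

Held against that rule, this pair's difference changes by 0.7 kcal/mol, within the rule's 1.2 kcal/mol; the ranking is the same both times: the tert-butoxy member lies lower at B3LYP-D3(BJ)/def2-SVP and at ωB97M-V/def2-TZVP.

How often such an estimate holds was counted on some computed cases of the class; for further cases it may hold less often.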